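One side chain and one carbonyl oxygen are all that the starting ring carries, as the drawing shows: `COC(=O)C[c:7]1[n:6][s:8][c:4](=O)[o:5]1>>COC(=O)C[C:7]#[N+:6][S-:8].O=[C:4]=[O:5]`. As drawn, from left to right, this step is a loss of carbon dioxide from a 1,3,4-oxathiazol-2-one to a nitrile sulfide. On the left stands `COC(=O)Cc1nsc(=O)o1`; on the right stand `COC(=O)CC#[N+][S-]` and `O=C=O`.

The ring has five atoms: C7, N6, S8, C4 and O5, in that order around it, with O5 closing back onto C7. Written with localised bonds, C7-N6 is the ring's double bond. C7 carries the side chain: a methylene group, and on that methylene the methyl ester. The ester carbon stands one atom away from C7, with the methylene carbon between them. C4 carries a carbonyl oxygen outside the ring and is bonded otherwise to S8 and O5. N6, S8 and O5 carry no substituents: each is bonded to its two ring neighbours and nothing else. No ring atom has a hydrogen on it. The nearest hydrogens are the two on the methylene carbon.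

Now the changes, read from the drawing. Two bonds break: C7-O5 and S8-C4. Those two cuts split the ring into two fragments. One fragment is C4 with O5 and the carbonyl oxygen, and that is carbon dioxide. The other is the chain of C7, N6 and S8, with the side chain still on C7. No new bond appears between atoms that were apart on the left.

The remaining changes lie in bonds that survive. C4-O5 rises to a double bond, and C4 ends up with two double bonds to oxygen. C7-N6, a double bond on the left, is drawn as a triple bond on the right. On the right, C7 has two neighbours, the methylene carbon and N6. S8 has one neighbour, N6, and forms the open end of the chain. The drawn product has a formal plus charge on N6 and a formal minus charge on S8, whereas the starting ring has no formal charges. The methylene group and the ester come through as drawn on both sides.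

How far have the two breaking bonds come at the saddle point, and where does this step stand among its like?

A bond's progress is the share made of its change in Wiberg bond order from end to end of the path; the energies, electronic, in the gas phase, at B3LYP-D3(BJ)/def2-SVP, count from the minimum at the reactant end of the path. The barrier comes to 34.3 kcal/mol, the reaction energy to +10.5 kcal/mol. The saddle point in numbers: C7-O5 2.04 Å (bond order 0.26) and S8-C4 2.23 Å (bond order 0.50). 63%: so far, on the mean, the two breaking bonds have come at the saddle point; over 201 steps of the class, computed alike, the median is 62%, and the middle eight tenths run from 61% to 63%: this step lies at the upper edge of that span, within a point of its end. These steps split at their median reaction energy, +8.4 kcal/mol: the less uphill half has its saddle points at a median of 62%, the other half at 62%: within a point of each other: in this class the two halves do not part; this step is of the more uphill half. Its class beside two others computed alike, in the order of their median reaction energies; each gives that median and the median of how far the bonds have come at the saddle points: 59 steps of the kind a 1,3-dipolar cycloaddition of a nitrile oxide to a nitrile: -52.5 kcal/mol, 21%; 617 steps of the kind a hetero-Diels-Alder reaction of a diene with a heterodienophile: -15.4 kcal/mol, 43%; this step's own class, 201 steps: +8.4 kcal/mol, 62%. In 100 of every 100 steps of this step's class the bond that stands in C7-O5's place is further along at the saddle point than the one in S8-C4's, in 0 the other way round; in 0 the two are level or no call can be made; in this step C7-O5 is the further along. On a next step of this step's class allow for one point to either side of the class's median: eight of ten or more of its steps lie within that. This step's barrier is better taken from ωB97M-V/def2-TZVP, which on the same geometries gives 41.3 kcal/mol. ωB97M-V/def2-TZVP also gives this step a reaction energy of +18.8 kcal/mol, though it may overshoot there. At ωB97M-V/def2-TZVP the median reaction energy for this step's class would be about +17 kcal/mol in place of +8.4 kcal/mol.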